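Reading this as a synthetic chemist, I start with the drawing: `Clc1ccc([N:9]=[N+:3]=[N-:4])cc1.C[CH:7]=[CH2:6]>>C[C@@H:7]1[N:4]=[N:3][N:9](c2ccc(Cl)cc2)[CH2:6]1`. In the azide, `Clc1ccc([N:9]=[N+:3]=[N-:4])cc1`, the chlorophenyl ring sits on N9, N3 is the middle nitrogen and N4 is the bare end with nothing attached. In propene, `C[CH:7]=[CH2:6]`, the methyl group sits on C7, and C6 is the bare methylene end. Each end of the azide has to bond to one end of the alkene, and N3 bonds to neither carbon. The N9-N3 double bond drops to a single bond, and the alkene carbons C6 and C7 end up joined by a single bond in a new ring of five atoms, three of them nitrogen and two of them carbon.

There are two ways to put the pieces together. On the path named substituted carbon at terminal nitrogen, N9-C6 and N4-C7 form, and the product is `C[C@H:7]1[CH2:6][N:9](c2ccc(Cl)cc2)[N:3]=[N:4]1`. Here the methyl-bearing carbon is bonded to the bare end of the azide, and the methylene is bonded to the nitrogen with the ring. On the path named substituted carbon at substituted nitrogen, N9-C7 and N4-C6 form, and the product is `C[C@@H]1CN=NN1c1ccc(Cl)cc1`. Here the methyl-bearing carbon is bonded straight to the nitrogen with the ring. The bonds are of one kind on both paths, and only the orientation differs.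

Which orientation should come first? The forecaster reasoned that the methyl group would make the alkene the electron-rich partner and that the chlorophenyl ring would make the azide the electron-poor one. It reasoned that the filled orbital of the alkene would have its large lobe on C6 and that the empty orbital of the azide would have its large lobe on N4. The forecaster expected that matching these lobes would join C6 to N4 and C7 to N9. The forecaster thought that a methyl group beside the aryl ring would push back against that pairing. The forecaster judged that the orbital match would outweigh this push. The forecaster reasoned that one methyl group would be a weak polariser and that the two effects would partly cancel. The forecaster expected that the substituted carbon at substituted nitrogen path would have the lower barrier; it also guessed at the size of the gap.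

The setting, unless another is named: electronic energy, ωB97M-V/def2-TZVP//B3LYP-D3(BJ)/def2-SVP, the gas phase, with a barrier measured from the separated molecules. The blind forecast that the substituted carbon at substituted nitrogen path would have the lower barrier holds: the barrier in electronic energy above the separated molecules at ωB97M-V/def2-TZVP//B3LYP-D3(BJ)/def2-SVP in the gas phase on the substituted carbon at terminal nitrogen path, 20.0 kcal/mol, is higher than that on the substituted carbon at substituted nitrogen path, 18.9 kcal/mol. On the size of the gap, the blind forecast of 1.5 kcal/mol for the gap by which the substituted carbon at substituted nitrogen path would lie below the other, both barriers taken in electronic energy above the separated molecules at ωB97M-V/def2-TZVP//B3LYP-D3(BJ)/def2-SVP in the gas phase, came out 0.4 kcal/mol too large, which counts as a hit.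

Those results concern the heights, and the saddle points themselves come next. Each one has its reacting atoms in a ring of five: N9, N3, N4 and the two alkene carbons. The bond orders are of Wiberg's kind, in the IAO basis and the charges are IAO charges, at B3LYP-D3(BJ)/def2-SVP. Turning to the new bonds, N9-C6 stands at 32% of its change in bond order at the transition state of the substituted carbon at terminal nitrogen path, and N4-C7 stands at 37% of its change in bond order. On the rival path the two carbons have traded places: N9-C7 stands at 30% of its change in bond order at the transition state of the substituted carbon at substituted nitrogen path, and N4-C6 stands at 39% of its change in bond order. The transition state is early in both paths.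

Set side by side, the barrier in electronic energy above the separated molecules at ωB97M-V/def2-TZVP//B3LYP-D3(BJ)/def2-SVP in the gas phase of the substituted carbon at substituted nitrogen path lies 1.1 kcal/mol below that of the substituted carbon at terminal nitrogen path, and the substituted carbon at substituted nitrogen path is favoured over the substituted carbon at terminal nitrogen path, of the paths computed.

Now the charges at the two saddle points, starting with the alkene carbons. One saddle point has C6 with a charge of -0.24 e at the transition state of the substituted carbon at terminal nitrogen path and C7 with a charge of -0.12 e. The rival saddle point has C6 with a charge of -0.29 e at the transition state of the substituted carbon at substituted nitrogen path and C7 with a charge of -0.07 e. At the aryl-bearing end of the azide, the calculation has N9 with a charge of -0.18 e at the transition state of the substituted carbon at terminal nitrogen path and N9 with a charge of -0.20 e at the transition state of the substituted carbon at substituted nitrogen path. At the bare end, the charge on N4 at the transition state of the substituted carbon at terminal nitrogen path, -0.16 e, and that at the transition state of the substituted carbon at substituted nitrogen path, -0.14 e, are about the same.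

Once the rings are closed, the reaction energy in electronic energy between the separate, relaxed molecules of the two sides at ωB97M-V/def2-TZVP//B3LYP-D3(BJ)/def2-SVP in the gas phase on the substituted carbon at terminal nitrogen path, -31.7 kcal/mol, and that on the substituted carbon at substituted nitrogen path, -31.3 kcal/mol, are about the same. Another pair of barrier values belongs beside these: the barrier in electronic energy above the separated molecules at B3LYP-D3(BJ)/def2-SVP in the gas phase on the substituted carbon at substituted nitrogen path, 12.6 kcal/mol, is lower than that on the substituted carbon at terminal nitrogen path, 13.8 kcal/mol.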